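`O=[S@@:5](c1ccccc1)[O:2][CH2:6][C:9](c1ccco1)=[CH2:7]`

You have two bonds to account for here: C7-S5 has to be made and C6-O2 has to be broken, in the reaction as drawn, `O=[S@@:5](c1ccccc1)[O:2][CH2:6][C:9](c1ccco1)=[CH2:7]>>O=[S:5](c1ccccc1)([CH2:7][C:9](c1ccco1)=[CH2:6])=[O:2]`. As drawn, from left to right, this step is a [2,3] rearrangement of an allyl sulfinate to an allyl sulfone.

What stands on the left? The sulfur S5 carries a phenyl ring, a doubly bonded oxygen that has no label, and the singly bonded O2, and the drawing marks S5 as a stereocentre. O2 is bonded to the methylene carbon C6, and C6 is joined to C9. C9 carries a furan ring, bound through the ring carbon next to the furan oxygen, and it has a double bond to C7, a methylene end. And the right? There S5 carries the phenyl ring and two doubly bonded oxygens, its fourth bond goes to C7, and the drawing has no stereo mark at sulfur. C7 is now a methylene carbon singly bonded to S5 and to C9, and C6 is the methylene end. Which other bonds change their drawn order? O2-S5 rises to a double bond, C9-C6 rises to a double bond, and C7-C9 drops to a single bond. What sits on the carbons of the allyl unit? You find the furan ring on its central carbon, C9, between C6 and C7, and each of C6 and C7 has two hydrogens. How many atoms make up the ring at the transition state? Five: S5, O2, C6, C9 and C7.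

The energies are electronic, in the gas phase; the two levels differ in how the energy is computed, not in the structures: the geometries are those of B3LYP-D3(BJ)/def2-SVP; by reaction energy is meant the difference between the reactant and the product, each at its lowest located minimum. At B3LYP-D3(BJ)/def2-SVP this step's reaction energy is 1.9 kcal/mol; at B3LYP-D3(BJ)/def2-TZVP it is -11.6 kcal/mol; that is a shift of -13.5 kcal/mol; so the reaction energy changes sign with the level. Within the class, over 98 counted steps, the median shift is -14.5 kcal/mol and eight of ten fall between -15.4 kcal/mol and -12.7 kcal/mol; this step is not among those counted; it lies inside that span. For a further step of this class, its reaction energy at B3LYP-D3(BJ)/def2-SVP less 14.5 kcal/mol stands for the one at B3LYP-D3(BJ)/def2-TZVP, allowing 1.8 kcal/mol (how far that span reaches from its median); what the margin covers is the shift's spread among the counted steps, not the error of either level. Applied to this step, the rule turns 1.9 kcal/mol into -12.6 kcal/mol (less 14.5 kcal/mol); the value computed at B3LYP-D3(BJ)/def2-TZVP is -11.6 kcal/mol; the two values lie 1.0 kcal/mol apart, inside the margin; taken over unchanged, the value at B3LYP-D3(BJ)/def2-SVP would lie 13.5 kcal/mol from the one at B3LYP-D3(BJ)/def2-TZVP.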